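The bonds to be broken and made are read from `CO[C:5]1=[C:4](OC)[C@@H:2](OC(C)(C)C)[C:6]1=O>>CO[C:5](/[C:4](OC)=[CH:2]\OC(C)(C)C)=[C:6]=O`: C6-C2 breaks, C6-C5 rises to a double bond, C4-C2 rises to a double bond, and C5-C4 drops to a single bond. The step drawn here, read from left to right, is an electrocyclic ring opening of a cyclobutenone to a vinylketene. No pair of atoms that is unbonded in the reactant is bonded in the product. The reactant is a four-membered carbon ring that holds a ketone and one carbon-carbon double bond. The product is an open chain that holds a ketene unit and one further carbon-carbon double bond. C6 is the carbonyl carbon of the ring, and in the product it is the central carbon of the ketene, bonded to C5 and its oxygen alone. C2 carries a hydrogen and a tert-butoxy group; it is a stereocentre in the reactant and an alkene carbon in the product. C4 and C5 each carry a methoxy group. In the drawn product, C5 and the tert-butoxy group stand on one side of the C4-C2 double bond, and the methoxy group of C4 and the hydrogen of C2 stand on the other. Electronic energies in the gas phase are used throughout; reaction energies are differences between the reactant and the product, each at its lowest located minimum; both levels are run on one set of geometries, from B3LYP-D3(BJ)/def2-SVP. For this step the calculation gives a reaction energy of 12.4 kcal/mol at B3LYP-D3(BJ)/def2-SVP and of 15.8 kcal/mol at ωB97M-V/def2-TZVP; the shift is +3.4 kcal/mol. For this class (919 counted steps), shifts run from +1.2 kcal/mol to +4.1 kcal/mol in eight cases of ten, with a median of +2.6 kcal/mol; among those counted, this step lies inside that span. Given a further step of the class, the estimate of the reaction energy at ωB97M-V/def2-TZVP is the value at B3LYP-D3(BJ)/def2-SVP plus 2.6 kcal/mol, give or take 1.5 kcal/mol, that span's farthest reach from its median; that margin is on the change of level alone. Applied to this step, the rule turns 12.4 kcal/mol into 15.0 kcal/mol (plus 2.6 kcal/mol), where ωB97M-V/def2-TZVP gives 15.8 kcal/mol, a gap of 0.8 kcal/mol, inside the margin.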